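I start from the drawing: `C[C:1]([CH3:5])=[CH:2]/[C:9](C)=[N:3]/C(F)(F)F>>C[C:1](=[CH2:5])/[CH:2]=[C:9](/C)[NH:3]C(F)(F)F`. C1 carries two methyl groups, and C5 is one of them. C5 holds H5. C2 stands next to C1 and carries one hydrogen. C9 carries a methyl group, and N3 carries a trifluoromethyl group.

Now I commit to the bonds. H5-C5 breaks and H5-N3 forms. C5-C1 rises to a double bond, and C2-C9 rises to a double bond. C1-C2 drops to a single bond, and C9-N3 drops to a single bond.

As drawn, from left to right, this step is a [1,5] sigmatropic shift of hydrogen from a methyl group, cis to the imine carbon and facing the lone pair of nitrogen, to the nitrogen of a 1-azadiene, giving a dienamine.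

What would the structures lead one to expect? The forecaster reasoned that a strong carbon-hydrogen bond had to break with scant help from the cyclic transition state, a premise that is probably mistaken, since the bond is allylic and an allowed shift of this kind gets substantial help from its cyclic transition state. It reasoned that the hydrogen had to travel between two far-apart ends. The forecaster expected the lone pair on nitrogen to assist the incoming hydrogen. It thought the trifluoromethyl group would make N3 a poorer acceptor and cancel part of that help. From these points the forecaster inferred a figure for the barrier.

For the overall energy, the forecaster reasoned that the reactant would gain from its conjugated double bonds. It argued that an imine would sit below its enamine tautomer. It expected the trifluoromethyl group to weaken donation from the nitrogen lone pair into the diene. It expected the loss of substitution on C1 to cost something as well. The forecaster concluded that the product would lie above the reactant.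

Before I quote an energy, I fix the terms: unless something else is named, an energy here is an electronic energy at ωB97M-V/def2-TZVP on geometries from B3LYP-D3(BJ)/def2-SVP in the gas phase and a barrier is counted from the reactant at its lowest located minimum.

The climb comes out as a barrier of 28.6 kcal/mol at ωB97M-V/def2-TZVP//B3LYP-D3(BJ)/def2-SVP in the gas phase, in electronic energy, above the reactant at its lowest located minimum. The blind forecast of 36.0 kcal/mol for the barrier in electronic energy above the reactant at its lowest located minimum at ωB97M-V/def2-TZVP//B3LYP-D3(BJ)/def2-SVP in the gas phase lies 7.4 kcal/mol over the calculated value.

I take the kinds of energy one at a time. Zero-point energy comes next, and I get a barrier of 25.9 kcal/mol at ωB97M-V/def2-TZVP//B3LYP-D3(BJ)/def2-SVP in the gas phase, in electronic energy with zero-point energy, above the reactant at its lowest located minimum. With enthalpy I get a barrier of 25.2 kcal/mol at ωB97M-V/def2-TZVP//B3LYP-D3(BJ)/def2-SVP in the gas phase, in enthalpy, above the reactant at its lowest located minimum. The harmonic treatment brings me to a barrier of 27.3 kcal/mol at ωB97M-V/def2-TZVP//B3LYP-D3(BJ)/def2-SVP in the gas phase, in free energy (harmonic, 1 atm), above the reactant at its lowest located minimum. With the low modes treated apart I reach a barrier of 26.7 kcal/mol at ωB97M-V/def2-TZVP//B3LYP-D3(BJ)/def2-SVP in the gas phase, in free energy (low modes after Grimme, 1 atm), above the reactant at its lowest located minimum.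

The standard state of a free energy fixes the pressure or concentration at which each species is counted, and for a dissolved species that is a set concentration. On the molar footing the harmonic treatment stands at a barrier of 27.3 kcal/mol at ωB97M-V/def2-TZVP//B3LYP-D3(BJ)/def2-SVP in the gas phase, in free energy (harmonic, 1 M), above the reactant at its lowest located minimum. The low-mode treatment on that footing stands at a barrier of 26.7 kcal/mol at ωB97M-V/def2-TZVP//B3LYP-D3(BJ)/def2-SVP in the gas phase, in free energy (low modes after Grimme, 1 M), above the reactant at its lowest located minimum.

Now I keep the geometries and change the level. One set of structures, the saddle point and the minima on both sides as optimised at B3LYP-D3(BJ)/def2-SVP, gives a barrier in electronic energy above the reactant at its lowest located minimum in the gas phase of 24.5 kcal/mol at B3LYP-D3(BJ)/def2-SVP, 26.6 kcal/mol at B3LYP-D3(BJ)/def2-TZVP, 28.1 kcal/mol at M06-2X/6-311+G(d,p), 22.4 kcal/mol at PBE0-D3(BJ)/def2-SVP and 28.6 kcal/mol at ωB97M-V/def2-TZVP. I set each one against the geometry's own level. In electronic energy in the gas phase, the change from B3LYP-D3(BJ)/def2-SVP to B3LYP-D3(BJ)/def2-TZVP//B3LYP-D3(BJ)/def2-SVP raises the barrier, counted from the reactant at its lowest located minimum, by 2.1 kcal/mol. In electronic energy in the gas phase, the change from B3LYP-D3(BJ)/def2-SVP to M06-2X/6-311+G(d,p)//B3LYP-D3(BJ)/def2-SVP raises the barrier, counted from the reactant at its lowest located minimum, by 3.6 kcal/mol. In electronic energy in the gas phase, the change from B3LYP-D3(BJ)/def2-SVP to PBE0-D3(BJ)/def2-SVP//B3LYP-D3(BJ)/def2-SVP lowers the barrier, counted from the reactant at its lowest located minimum, by 2.1 kcal/mol.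

The continuum media come last. The barrier, counted from the reactant at its lowest located minimum, rises by 1.1 kcal/mol on the way from the gas phase into a conductor-like polarizable continuum model of acetonitrile, at B3LYP-D3(BJ)/def2-SVP, in electronic energy. The barrier, counted from the reactant at its lowest located minimum, rises by 1.3 kcal/mol on the way from the gas phase into the SMD (solvation model based on density) continuum model of acetonitrile, at B3LYP-D3(BJ)/def2-SVP, in electronic energy. The barrier, counted from the reactant at its lowest located minimum, moves by 0.6 kcal/mol on the way from the gas phase into a conductor-like polarizable continuum model of toluene, at B3LYP-D3(BJ)/def2-SVP, in electronic energy: the two values count as about the same. The barrier, counted from the reactant at its lowest located minimum, moves by 0.7 kcal/mol on the way from the gas phase into the SMD (solvation model based on density) continuum model of toluene, at B3LYP-D3(BJ)/def2-SVP, in electronic energy: the two values count as about the same.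

Where does the step lead? The path shows a 2.5 kcal/mol reaction energy at B3LYP-D3(BJ)/def2-SVP in the gas phase, in electronic energy, between the minima at the two ends of the path. The step has a 3.1 kcal/mol reaction energy at ωB97M-V/def2-TZVP//B3LYP-D3(BJ)/def2-SVP in the gas phase, in electronic energy, between the minima at the two ends of the path. The calculation adds a 3.1 kcal/mol reaction energy at ωB97M-V/def2-TZVP//B3LYP-D3(BJ)/def2-SVP in the gas phase, in electronic energy, between the reactant and the product, each at its lowest located minimum. The blind forecast of 6.0 kcal/mol for the reaction energy in electronic energy between the reactant and the product, each at its lowest located minimum at ωB97M-V/def2-TZVP//B3LYP-D3(BJ)/def2-SVP in the gas phase lies 2.9 kcal/mol over the calculated value.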